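Student: When someone quotes "the barrier" for this allyl shift, which number do they mean?

Tutor: Start with the drawing, `NC(=O)[c:4]1[c:3]([O:11][CH2:8][CH:6]=[CH2:5])cc[cH:2][cH:7]1>>NC(=O)[C@:4]1([CH2:5][CH:6]=[CH2:8])[C:3](=[O:11])C=C[CH:2]=[CH:7]1`. In the reactant `[CH2:5]=[CH:6][CH2:8][O:11][c:3]1cc[cH:2][cH:7][c:4]1C(N)=O` a six-membered carbon ring carries an allyloxy group on C3 and a carboxamide group on the neighbouring C4. The oxygen O11 is tied to the methylene carbon C8, then come C6 and the terminal C5. In the product `[CH2:8]=[CH:6][CH2:5][C@:4]1(C(N)=O)[CH:7]=[CH:2]C=C[C:3]1=[O:11]` the allyl chain stands on C4, beside the carboxamide group, and C4 has four carbon neighbours. Reading the two sides against each other, C4-C5 forms and O11-C8 breaks. C3-O11 rises to a double bond, and so does C8-C6, while C6-C5 drops to a single bond. The atoms C4, C3, O11, C8, C6 and C5 make up the ring of six at the transition state, which has the chair shape.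

What would one expect without a computer? The forecaster reasoned that C4 has no hydrogen to give up, so that the ring could not return to its benzene form. It thought that the carbonyl group and the new carbon-carbon bond would pay back part of that loss. The forecaster argued that the amide's link with the ring and its contact with the ether oxygen would favour the reactant, so the step should cost some energy. For the barrier, the forecaster judged that an amide on the attacked carbon would make the climb somewhat harder than in a plain aryl allyl ether.

Now the numbers need a convention: the level is ωB97M-V/def2-TZVP//B3LYP-D3(BJ)/def2-SVP in the gas phase and the energies are given in electronic energy, unless something else is named; a barrier is counted from the reactant at its lowest located minimum. With that fixed, the calculation finds a 34.9 kcal/mol barrier in electronic energy above the reactant at its lowest located minimum at ωB97M-V/def2-TZVP//B3LYP-D3(BJ)/def2-SVP in the gas phase. On the height of the climb, the blind forecast of 32.0 kcal/mol for the barrier in electronic energy above the reactant at its lowest located minimum at ωB97M-V/def2-TZVP//B3LYP-D3(BJ)/def2-SVP in the gas phase lies 2.9 kcal/mol under the calculated value. The two sides of the step are separated by a reaction energy of 9.2 kcal/mol in electronic energy between the separate, relaxed molecules of the two sides at ωB97M-V/def2-TZVP//B3LYP-D3(BJ)/def2-SVP in the gas phase. The blind forecast of 2.0 kcal/mol for the reaction energy in electronic energy between the separate, relaxed molecules of the two sides at ωB97M-V/def2-TZVP//B3LYP-D3(BJ)/def2-SVP in the gas phase lies 7.2 kcal/mol under the calculated value.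

The starting point of the count is the next thing to vary. Counting from where the path itself ends gives a 33.9 kcal/mol barrier in electronic energy above the minimum at the reactant end of the path at ωB97M-V/def2-TZVP//B3LYP-D3(BJ)/def2-SVP in the gas phase.

Then the level of theory, with the geometries untouched: with the saddle point and the minima on both sides kept as optimised at B3LYP-D3(BJ)/def2-SVP, the barrier in electronic energy above the reactant at its lowest located minimum in the gas phase comes to 27.9 kcal/mol at B3LYP-D3(BJ)/def2-SVP, 27.3 kcal/mol at B3LYP-D3(BJ)/def2-TZVP, 34.9 kcal/mol at M06-2X/6-311+G(d,p), 31.2 kcal/mol at PBE0-D3(BJ)/def2-TZVP and 34.9 kcal/mol at ωB97M-V/def2-TZVP. Against the geometry's own level, going from B3LYP-D3(BJ)/def2-SVP to B3LYP-D3(BJ)/def2-TZVP//B3LYP-D3(BJ)/def2-SVP, in electronic energy in the gas phase, moves the barrier, counted from the reactant at its lowest located minimum, by 0.6 kcal/mol, which counts as about the same. With another functional, going from B3LYP-D3(BJ)/def2-SVP to PBE0-D3(BJ)/def2-TZVP//B3LYP-D3(BJ)/def2-SVP, in electronic energy in the gas phase, raises the barrier, counted from the reactant at its lowest located minimum, by 3.3 kcal/mol. With a third, going from B3LYP-D3(BJ)/def2-SVP to M06-2X/6-311+G(d,p)//B3LYP-D3(BJ)/def2-SVP, in electronic energy in the gas phase, raises the barrier, counted from the reactant at its lowest located minimum, by 7.0 kcal/mol.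

The medium closes the tour. For toluene, going from the gas phase to the SMD (solvation model based on density) continuum model of toluene at B3LYP-D3(BJ)/def2-SVP, in electronic energy, moves the barrier, counted from the reactant at its lowest located minimum, by 0.5 kcal/mol, which counts as about the same. For acetonitrile, going from the gas phase to the SMD (solvation model based on density) continuum model of acetonitrile at B3LYP-D3(BJ)/def2-SVP, in electronic energy, moves the barrier, counted from the reactant at its lowest located minimum, by 0.7 kcal/mol, which counts as about the same.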